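`CS[c:5]1o[cH:7][cH:9][cH:4]1.FC(F)[CH:6]=[O:2]`

Notes on one swap: the group on C5 of the five-membered ring is methylthio in one member and ethyl in the other, and the partner stays the same. The methylthio reaction as drawn: `CS[c:5]1o[cH:7][cH:9][cH:4]1.FC(F)[CH:6]=[O:2]>>CS[C@:5]12O[C@H:7]([CH:9]=[CH:4]1)[O:2][C@@H:6]2C(F)F`. The ethyl member starts from `CC[c:5]1o[cH:7][cH:9][cH:4]1` and meets the same `O=CC(F)F`.

Reading the drawing: C5-C6 forms between ring carbon C5 and the carbonyl carbon C6, and C7-O2 forms between ring carbon C7 and the carbonyl oxygen O2. C5 and C7 both sit on the ring oxygen. Along the way C6-O2 drops to a single bond, C4-C9 rises to a double bond, and C5-C4 and C9-C7 drop to single bonds. So the varied group stands directly on an atom that gains a bond, and C7 is two bonds away from it through the ring oxygen. In both members the reacting atoms form a ring of six atoms, endo with respect to the difluoromethyl group.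

Open questions: what does the swap do to the barrier? What happens to the new bond on the substituted carbon, and what happens to the one at the other end? Where does the step end?

For the energies, the level is ωB97M-V/def2-TZVP//B3LYP-D3(BJ)/def2-SVP in the gas phase, the energies are given in electronic energy and a barrier is counted from the separated molecules, unless something else is named. In the calculation, going from the ethyl member to the methylthio member raises the barrier in electronic energy above the separated molecules at ωB97M-V/def2-TZVP//B3LYP-D3(BJ)/def2-SVP in the gas phase by 2.0 kcal/mol, from 16.4 kcal/mol to 18.4 kcal/mol.

Now the two transition states. For bond progress and charge, by bond order is meant the Wiberg bond order in the IAO basis, by charge the IAO charge, at B3LYP-D3(BJ)/def2-SVP. Start with the bond on the carbon carrying the group: in the optimised structures, C5-C6 at the transition state of the methylthio member, 1.91 Å, is longer than that bond at the transition state of the ethyl member, 1.87 Å. Then the other new bond: C7-O2 at the transition state of the ethyl member, 2.01 Å, is longer than that bond at the transition state of the methylthio member, 1.97 Å. Which new bond has come further in the ethyl member? At the transition state of the ethyl member, C5-C6 is further along than C7-O2. Where along the path do the two saddle points sit? The transition state is central in both members.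

Next, the atom that carries the group. Computed at the saddle points, the charge on C5 at the transition state of the methylthio member, 0.04 e, is more negative than that at the transition state of the ethyl member, 0.19 e. The other reacting atoms get one line: the two members are about the same in the charge on C7, the charge on C6 and the charge on O2, all at the transition state.

And where does the step end? The reaction energy in electronic energy between the separate, relaxed molecules of the two sides at ωB97M-V/def2-TZVP//B3LYP-D3(BJ)/def2-SVP in the gas phase for the methylthio member, -3.8 kcal/mol, is higher than that for the ethyl member, -5.6 kcal/mol.

Finally, for the barrier, the barrier in electronic energy above the separated molecules at B3LYP-D3(BJ)/def2-SVP in the gas phase for the methylthio member, 16.1 kcal/mol, is higher than that for the ethyl member, 14.0 kcal/mol.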